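`C[C@@H:2]([CH:4]=O)[C:9](=O)[CH:7]=O`

C2 carries a methyl group, a hydrogen and the formyl carbon C4. Its neighbour C9 is a ketone carbon and carries the formyl carbon C7. The reaction as drawn is `C[C@@H:2]([CH:4]=O)[C:9](=O)[CH:7]=O>>C[C@H:2]([CH:7]=O)[C:9](=O)[CH:4]=O`. C2-C4 breaks and C9-C7 breaks, while C2-C7 forms and C9-C4 forms, and the reacting atoms make a ring of four atoms at the transition state. The drawn product has the same connections as the reactant, and the stereo mark at C2 is inverted.

From the structures one would expect the two formyl groups to exchange places across the C2-C9 bond. The forecaster reasoned that the two ends of the path should match in energy because the product was the mirror image of the reactant. It reasoned that nothing in the structure would break the symmetry, and it concluded that the transition state should be the symmetric point with both groups half-transferred. The forecaster concluded that C2-C4 and C2-C7 would change together. It expected a central transition state and a path in one stage. The forecaster argued that both migrating carbons would be bonded partially to two centres, while C2-C9 would be stretched. The forecaster reasoned that the formyl carbons would accept electron density from the C2-C9 bond during the bridging, which would make it somewhat easier than for a saturated migrant.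

For the energies, the level is B3LYP-D3(BJ)/def2-SVP in the gas phase and the energies are given in electronic energy, unless something else is named; a barrier is counted from the minimum at the reactant end of the path. For the bonds, by bond order is meant the Wiberg bond order in the IAO basis. The atom to watch is C4: at 1% of the stretch of the path in which the bonds change the electronic energy at B3LYP-D3(BJ)/def2-SVP in the gas phase is 19.0 kcal/mol above the minimum at the reactant end of the path, with C2-C7 at 2.54 Å (bond order 0.01), C9-C4 at 2.18 Å (0.07), C2-C4 at 1.68 Å (0.83), C9-C7 at 1.53 Å (0.92).

Where does the transition state lie? The transition state lies at 50% of the stretch of the path in which the bonds change. C2-C4 and C2-C7 are the bonds to compare there: at 50% of the stretch of the path in which the bonds change the electronic energy at B3LYP-D3(BJ)/def2-SVP in the gas phase is 68.2 kcal/mol above the minimum at the reactant end of the path, with C2-C7 at 2.44 Å (bond order 0.12), C9-C4 at 1.68 Å (0.66), C2-C4 at 2.44 Å (0.12), C9-C7 at 1.68 Å (0.66). The blind forecast that the transition state would be central holds: judged by how far the bond changes have come at the transition state, 50% on average (under 40% early, over 60% late), the transition state is central; the per cent of the stretch says where it lies on the way, which is another measure. The climb to this saddle point comes out as a barrier in electronic energy above the minimum at the reactant end of the path at ωB97M-V/def2-TZVP//B3LYP-D3(BJ)/def2-SVP in the gas phase that comes to 72.1 kcal/mol. Beside it stands a barrier in electronic energy above the minimum at the reactant end of the path at B3LYP-D3(BJ)/def2-SVP in the gas phase that comes to 68.2 kcal/mol. The blind forecast of 48.0 kcal/mol for the barrier in electronic energy above the minimum at the reactant end of the path at B3LYP-D3(BJ)/def2-SVP in the gas phase lies 20.2 kcal/mol under the calculated value.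

Do the two bonds at C2 change together or one after the other? The blind forecast that the two bonds would change together along the path does not hold: along the path C2-C4 changes before C2-C7. On the C2 side, C2-C4 reaches half of its change at 22% of the stretch of the path in which the bonds change, while C2-C7 reaches half of its change at 78% of that stretch. On the C9 side, C9-C4 reaches half of its change at 40% of that stretch, while C9-C7 reaches half of its change at 61% of that stretch. The blind forecast that the path would run in one stage holds: the path runs in one stage.

The atom to watch next is C7: at 99% of the stretch of the path in which the bonds change the electronic energy at B3LYP-D3(BJ)/def2-SVP in the gas phase is 19.0 kcal/mol above the minimum at the reactant end of the path, with C2-C7 at 1.68 Å (bond order 0.83), C9-C4 at 1.53 Å (0.93), C2-C4 at 2.54 Å (0.01), C9-C7 at 2.18 Å (0.07). At 99% of that stretch the path is not yet at its end: the energy there lies 19.0 kcal/mol above the minimum at the product end of the path. The calculation gives a 0.0 kcal/mol reaction energy in electronic energy between the minima at the two ends of the path at B3LYP-D3(BJ)/def2-SVP in the gas phase.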